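What can be read off the structures before any number is asked for? The reactant `[CH2:8]=[N:4][N:6]=[C:1](C)C` is a chain of four reacting atoms. C1 carries two methyl groups and is drawn with a double bond to N6. N6 is joined by a single bond to N4, and N4 is drawn with a double bond to C8, a methylene end with only hydrogens on it. The product `C[C:1]1(C)[CH2:8][N:4]=[N:6]1` is a ring of four atoms, so the two carbon ends of the chain must become neighbours. C1-C8 forms. C1-N6 drops to a single bond. N6-N4 rises to a double bond. C8-N4 drops to a single bond. No bond of the drawing breaks outright.

What would one say of this step from the drawings alone? The forecaster reasoned that the ring product should lie well above the open chain in energy. It reasoned that one nitrogen-nitrogen double bond should be a poor return for two carbon-nitrogen double bonds. The forecaster concluded that the barrier would be high and that the transition state would be late. The forecaster expected the ends to twist out of conjugation at a cost that would be paid ahead of any return from the new bond. The forecaster pictured one continuous movement of all four bonds, and it expected no resting place on the way. In the forecaster's view the two methyl groups should leave the barrier about where it would be anyway.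

None of this can be weighed until the conventions are fixed. For what follows, the level is B3LYP-D3(BJ)/def2-SVP in the gas phase and the energies are given in electronic energy, unless something else is named; a barrier is counted from the minimum at the reactant end of the path. For the bonds, by bond order is meant the Wiberg bond order in the IAO basis.

Where do the two carbon ends stand at the reactant end of the path, and what has the energy come to there? The calculation gives a point close to the start: 5% into the stretch of the path in which the bonds change, the electronic energy at B3LYP-D3(BJ)/def2-SVP in the gas phase stands at 30.3 kcal/mol above the minimum at the reactant end of the path; C1-C8 is 2.42 Å long (bond order 0.10).

The next thing to know is the height of the top. The calculation gives a 52.1 kcal/mol barrier in electronic energy above the minimum at the reactant end of the path at B3LYP-D3(BJ)/def2-SVP in the gas phase. On the same geometries the second method gives a 49.4 kcal/mol barrier in electronic energy above the minimum at the reactant end of the path at ωB97M-V/def2-TZVP//B3LYP-D3(BJ)/def2-SVP in the gas phase. On the height, the blind forecast of 48.0 kcal/mol for the barrier in electronic energy above the minimum at the reactant end of the path at B3LYP-D3(BJ)/def2-SVP in the gas phase came out 4.1 kcal/mol too low.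

Where along the path does this top sit? By the calculation, the transition state lies at 54% of the stretch of the path in which the bonds change. A check on the new bond itself is available as well: C1-C8 is half changed at 51% of that stretch. On the position, the blind forecast that the transition state would be late does not hold: judged by how far the bond changes have come, the transition state is central.

What remains to look at is the product end, where the distance between the two carbons and the energy tell how the ring stands. There the calculation gives the following state of the molecule: 99% into the stretch of the path in which the bonds change, the electronic energy at B3LYP-D3(BJ)/def2-SVP in the gas phase stands at 31.0 kcal/mol above the minimum at the reactant end of the path; C1-C8 is 1.73 Å long (bond order 0.93).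

The remaining question is whether the four bond changes come in a single sweep or in separate episodes. On the shape of the path, the blind forecast that the path would run in one stage holds: along the path the bonds change in one stage.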